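`N#CC[N:7]=[N+:1]=[N-:6].CO[CH:4]=[CH2:8]`

Five atoms carry every change in this step, and at the saddle point they stand as a ring: N7, N1 and N6 of the azide, C4 and C8 of the alkene. The azide is `N#CC[N:7]=[N+:1]=[N-:6]`, with a cyanomethyl group on N7; its partner is methyl vinyl ether, `CO[CH:4]=[CH2:8]`, with the methoxy group on C4 and an unsubstituted methylene end at C8. Read from the drawn structures, two bonds form. N7-C8 closes between the substituted nitrogen and the methylene end. N6-C4 closes between the terminal nitrogen and the carbon that bears the methoxy group. C8-C4 drops to a single bond, and so does N7-N1. What results is `CO[C@@H:4]1[N:6]=[N:1][N:7](CC#N)[CH2:8]1`, a heterocycle with three nitrogens in a row.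

So much can be read without a calculation. What has to be known next is the height of the saddle point, and a sceptic asks at once: height from where, in what kind of energy, and by which method? The convention comes before any value: barriers are counted from the separated molecules; unless something else is named they are given in electronic energy, in the gas phase, at B3LYP-D3(BJ)/def2-SVP. The saddle point and the minima on both sides were optimised at B3LYP-D3(BJ)/def2-SVP; every other level named below is a single point on those structures.

How high, then, is the saddle point at the geometry's own level? For this approach of azide and enol ether the calculation finds a barrier of 15.9 kcal/mol in electronic energy above the separated molecules at B3LYP-D3(BJ)/def2-SVP in the gas phase. What does the same question return with the other basis sets? One answer is a barrier of 14.1 kcal/mol in electronic energy above the separated molecules at B3LYP-D3(BJ)/6-31G(d)//B3LYP-D3(BJ)/def2-SVP in the gas phase. Another is a barrier of 19.1 kcal/mol in electronic energy above the separated molecules at B3LYP-D3(BJ)/def2-TZVP//B3LYP-D3(BJ)/def2-SVP in the gas phase. And with other names in front? The next level yields a barrier of 19.9 kcal/mol in electronic energy above the separated molecules at M06-2X/6-31G(d)//B3LYP-D3(BJ)/def2-SVP in the gas phase. Then comes a barrier of 18.8 kcal/mol in electronic energy above the separated molecules at PBE0-D3(BJ)/def2-TZVP//B3LYP-D3(BJ)/def2-SVP in the gas phase. The sixth entry is a barrier of 24.2 kcal/mol in electronic energy above the separated molecules at ωB97X-D/def2-TZVP//B3LYP-D3(BJ)/def2-SVP in the gas phase.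

How does the ring product stand against the two separate molecules? At the geometry's own level the computed value is a -28.3 kcal/mol reaction energy in electronic energy between the separate, relaxed molecules of the two sides at B3LYP-D3(BJ)/def2-SVP in the gas phase. The remaining five follow in the same order, beginning with a -30.6 kcal/mol reaction energy in electronic energy between the separate, relaxed molecules of the two sides at B3LYP-D3(BJ)/6-31G(d)//B3LYP-D3(BJ)/def2-SVP in the gas phase. Next stands a -22.2 kcal/mol reaction energy in electronic energy between the separate, relaxed molecules of the two sides at B3LYP-D3(BJ)/def2-TZVP//B3LYP-D3(BJ)/def2-SVP in the gas phase. After it comes a -35.9 kcal/mol reaction energy in electronic energy between the separate, relaxed molecules of the two sides at M06-2X/6-31G(d)//B3LYP-D3(BJ)/def2-SVP in the gas phase. The fifth is a -31.2 kcal/mol reaction energy in electronic energy between the separate, relaxed molecules of the two sides at PBE0-D3(BJ)/def2-TZVP//B3LYP-D3(BJ)/def2-SVP in the gas phase. The list closes with a -28.5 kcal/mol reaction energy in electronic energy between the separate, relaxed molecules of the two sides at ωB97X-D/def2-TZVP//B3LYP-D3(BJ)/def2-SVP in the gas phase.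

How much of a quoted barrier, then, belongs to the choice of level? Each is now set against the geometry's own. In electronic energy in the gas phase, the change from B3LYP-D3(BJ)/def2-SVP to B3LYP-D3(BJ)/6-31G(d)//B3LYP-D3(BJ)/def2-SVP lowers the barrier, counted from the separated molecules, by 1.8 kcal/mol. In electronic energy in the gas phase, the change from B3LYP-D3(BJ)/def2-SVP to B3LYP-D3(BJ)/def2-TZVP//B3LYP-D3(BJ)/def2-SVP raises the barrier, counted from the separated molecules, by 3.2 kcal/mol. In electronic energy in the gas phase, the change from B3LYP-D3(BJ)/def2-SVP to M06-2X/6-31G(d)//B3LYP-D3(BJ)/def2-SVP raises the barrier, counted from the separated molecules, by 3.9 kcal/mol. In electronic energy in the gas phase, the change from B3LYP-D3(BJ)/def2-SVP to PBE0-D3(BJ)/def2-TZVP//B3LYP-D3(BJ)/def2-SVP raises the barrier, counted from the separated molecules, by 2.9 kcal/mol. In electronic energy in the gas phase, the change from B3LYP-D3(BJ)/def2-SVP to ωB97X-D/def2-TZVP//B3LYP-D3(BJ)/def2-SVP raises the barrier, counted from the separated molecules, by 8.3 kcal/mol.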